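What can be stated before any energy is known? The step as drawn is `COC[N:5]=[N+:3]=[N-:4].Fc1cccc([C:6]#[CH:7])c1>>COC[n:5]1[n:3][n:4][cH:7][c:6]1-c1cccc(F)c1`.

Start with the atoms that react. N5 carries the methoxymethyl group, attached through its methylene carbon. N3 is the middle nitrogen, drawn with a formal positive charge, and N4 is the terminal nitrogen, drawn with a formal negative charge and with no substituent. On the other partner, C6 carries a phenyl ring with fluorine at the meta position, and C7 carries one hydrogen.

The product settles which ends meet. N5-C6 forms, and N4-C7 forms. The methoxymethyl group and the fluorophenyl ring therefore end up on neighbouring ring atoms. The new ring has five atoms: N5, N3, N4, C7 and C6. C6-C7, drawn as a triple bond in the reactant, stands in that ring in the product.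

As drawn, from left to right, this step is a 1,3-dipolar cycloaddition of an azide to an alkyne.

The drawing ends there, and two things remain open. How high is the barrier on the way to this ring? And how much of that number belongs to the molecules, and how much to the method used for the energy?

One thing has to be fixed before a height can mean anything: the setting, unless another is named: electronic energy, ωB97M-V/def2-TZVP//B3LYP-D3(BJ)/def2-SVP, the gas phase, with a barrier measured from the separated molecules. For the saddle point, the calculation places the step at a barrier of 17.7 kcal/mol in electronic energy above the separated molecules at ωB97M-V/def2-TZVP//B3LYP-D3(BJ)/def2-SVP in the gas phase.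

A sceptic now keeps the structures untouched and changes only the method that prices them. What does each method report? With the saddle point and the minima on both sides kept as optimised at B3LYP-D3(BJ)/def2-SVP, the barrier in electronic energy above the separated molecules in the gas phase comes to 11.9 kcal/mol at B3LYP-D3(BJ)/def2-SVP, 15.5 kcal/mol at M06-2X/6-31G(d), 16.8 kcal/mol at ωB97X-D/6-311+G(d,p), 19.5 kcal/mol at ωB97X-D/def2-TZVP and 17.7 kcal/mol at ωB97M-V/def2-TZVP.

Each of these can then be checked against the level that produced the geometries, one at a time. The first comparison runs as follows: set against B3LYP-D3(BJ)/def2-SVP, M06-2X/6-31G(d)//B3LYP-D3(BJ)/def2-SVP raises the barrier, counted from the separated molecules, by 3.6 kcal/mol; both barriers are in electronic energy in the gas phase. For the next method, set against B3LYP-D3(BJ)/def2-SVP, ωB97X-D/6-311+G(d,p)//B3LYP-D3(BJ)/def2-SVP raises the barrier, counted from the separated molecules, by 4.9 kcal/mol; both barriers are in electronic energy in the gas phase. With the same functional in the other basis set, set against B3LYP-D3(BJ)/def2-SVP, ωB97X-D/def2-TZVP//B3LYP-D3(BJ)/def2-SVP raises the barrier, counted from the separated molecules, by 7.6 kcal/mol; both barriers are in electronic energy in the gas phase.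

One question remains: where does the step lead, once the ring has closed? The step ends with a reaction energy that comes to -64.4 kcal/mol in electronic energy between the minima at the two ends of the path at B3LYP-D3(BJ)/def2-SVP in the gas phase. It also shows a reaction energy that comes to -66.9 kcal/mol in electronic energy between the minima at the two ends of the path at ωB97M-V/def2-TZVP//B3LYP-D3(BJ)/def2-SVP in the gas phase.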